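Let us start with what is drawn on the board. The nitrone `C/[N+:1]([O-:3])=[CH:4]/c1cccc(Cl)c1` has a methyl group on N1, and N1 carries the formal positive charge. O3 is bonded to N1 and carries the formal negative charge. C4 is double-bonded to N1 and bears one hydrogen and a benzene ring with a chlorine at the meta position. Our other partner is the alkyne `FC[C:6]#[CH:2]`. Its terminal carbon C2 bears one hydrogen, and its internal carbon C6 bears the fluoromethyl group. The two ends of the nitrone differ, the two ends of the triple bond differ, and two pairings are open to us.

One pairing is `C/[N+:1]([O-:3])=[CH:4]/c1cccc(Cl)c1.FC[C:6]#[CH:2]>>C[N:1]1[O:3][CH:2]=[C:6](CF)[C@H:4]1c1cccc(Cl)c1`: C4-C6 forms and O3-C2 forms, and we call this the substituted carbon at carbon path. The other pairing is `C/[N+:1]([O-:3])=[CH:4]/c1cccc(Cl)c1.FC[C:6]#[CH:2]>>C[N:1]1[O:3][C:6](CF)=[CH:2][C@H:4]1c1cccc(Cl)c1`: C4-C2 forms and O3-C6 forms, and this is the substituted carbon at oxygen path. Each pairing closes a ring of five atoms, made of N1, O3, C4 and the two alkyne carbons. In both, C4-N1 drops to a single bond and C2-C6 drops from a triple to a double bond.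

What would one expect from these structures alone? The forecaster reasoned that joining C4 to C6 would push the fluoromethyl group toward the aryl ring. It reasoned that joining C4 to C2 would keep the two substituents at opposite ends of the forming ring. The forecaster thought that the small oxygen end would tolerate the substituted carbon. It argued that the alkyne would behave roughly like an alkyl-substituted one, with its larger frontier-orbital coefficient on C2. The forecaster expected that this coefficient would meet the large lobe on C4. The forecaster expected that the substituted carbon at oxygen path would have the lower barrier.

Turning to the calculation, here the level is ωB97M-V/def2-TZVP//B3LYP-D3(BJ)/def2-SVP in the gas phase, energies are told in electronic energy and a barrier is measured from the separated molecules, save where something else is named. Concerning the two barriers, the blind forecast that the substituted carbon at oxygen path would have the lower barrier does not hold: the barrier in electronic energy above the separated molecules at ωB97M-V/def2-TZVP//B3LYP-D3(BJ)/def2-SVP in the gas phase on the substituted carbon at oxygen path, 12.3 kcal/mol, and that on the substituted carbon at carbon path, 11.4 kcal/mol, are about the same. Side by side, the barrier in electronic energy above the separated molecules at ωB97M-V/def2-TZVP//B3LYP-D3(BJ)/def2-SVP in the gas phase of the substituted carbon at carbon path and that of the substituted carbon at oxygen path lie 0.9 kcal/mol apart, which counts as about the same. On these two barriers, the substituted carbon at carbon path and the substituted carbon at oxygen path lie too close to name a winner. For the two finished rings, the reaction energy in electronic energy between the separate, relaxed molecules of the two sides at ωB97M-V/def2-TZVP//B3LYP-D3(BJ)/def2-SVP in the gas phase on the substituted carbon at oxygen path, -49.1 kcal/mol, and that on the substituted carbon at carbon path, -49.9 kcal/mol, are about the same.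

What do the two saddle points look like? We now look inside them, and charges are IAO charges and bond orders are Wiberg bond orders in the IAO basis, at B3LYP-D3(BJ)/def2-SVP. The transition state is early in both paths. Take the substituted carbon at carbon path: C4-C6 has covered 31% of the way to its product bond order at the transition state of the substituted carbon at carbon path, and O3-C2 has covered 34% of the way to its product bond order. In the optimised structure, at the transition state of the substituted carbon at carbon path, O3-C2 and C4-C6 are about equally far along. Over on the substituted carbon at oxygen path, C4-C2 has covered 37% of the way to its product bond order at the transition state of the substituted carbon at oxygen path, and O3-C6 has covered 29% of the way to its product bond order.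

Now the charges on the reacting atoms. At the nitrone carbon, the charge on C4 at the transition state of the substituted carbon at oxygen path, -0.02 e, and that at the transition state of the substituted carbon at carbon path, -0.02 e, are about the same. The substituted carbon at carbon path has O3 with a charge of -0.41 e at the transition state of the substituted carbon at carbon path, C6 with a charge of -0.12 e and C2 with a charge of -0.13 e. The substituted carbon at oxygen path has O3 with a charge of -0.43 e at the transition state of the substituted carbon at oxygen path, C2 with a charge of -0.26 e and C6 with a charge of 0.01 e.

For the board's last line, the barrier in electronic energy above the separated molecules at B3LYP-D3(BJ)/def2-SVP in the gas phase on the substituted carbon at oxygen path, 8.3 kcal/mol, is higher than that on the substituted carbon at carbon path, 6.5 kcal/mol.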